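`c1cncc(S[C:5]([O:9][CH2:2][CH:7]=[CH2:3])=[S:8])c1`

The ring in which the bonds change has six atoms, S8, C5, O9, C2, C7 and C3, labelled in the drawn reaction: `c1cncc(S[C:5]([O:9][CH2:2][CH:7]=[CH2:3])=[S:8])c1>>c1cncc(S[C:5](=[O:9])[S:8][CH2:3][CH:7]=[CH2:2])c1`. The starting molecule is built round C5, a carbon with a double bond to S8, a single bond to O9 and a single bond to a second sulfur. O9 bears an allyl group: C2 is its methylene end, C7 its middle carbon and C3 its terminal alkene carbon, joined to C7 by the double bond. These three carbons bear hydrogens and no other group. The second sulfur has no label and bears a pyridine ring, attached at a ring carbon with one carbon between it and the ring nitrogen. In the single step as drawn, S8-C3 forms as a new bond and O9-C2 breaks. In the same step, C5-O9 rises to a double bond and S8-C5 drops to a single bond, while C2-C7 rises to a double bond and C7-C3 drops to a single bond. The product has its allyl group on S8 through C3, with C2 as the new terminal alkene carbon and C5 as a carbonyl carbon between two sulfurs.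

This reaction's class has a card (the numbers of one class's reactions, counted together), which rests on 33 reactions of our own computing; each is, as drawn, a [3,3] rearrangement of an O-allylic thiono compound to the S-allylic thiolo compound, drawn as one step; these reactions all start from an O-allyl xanthate whose allyl part bears no group; of each the card counts the path that passes through a boat-shaped saddle point. The setting: electronic energy, ωB97M-V/def2-TZVP//B3LYP-D3(BJ)/def2-SVP, the gas phase; a barrier is measured from the minimum at the reactant end of the path. Eight of ten barriers of the card lie between 27.8 kcal/mol and 31.2 kcal/mol; the median is 30.0 kcal/mol. As an estimate for a member left out, the median of the others has a mean absolute error of 1.2 kcal/mol; for 85% of the members it lies within two kcal/mol. The other members' median gives this reaction 30.0 kcal/mol. Computed, this reaction's barrier comes to 28.7 kcal/mol. Against the card's middle eight tenths this barrier lies inside the span. The estimate missed by 1.3 kcal/mol, too high; that is about as large as the card's mean error of 1.2 kcal/mol. At the saddle point, for S8-C3 eight of ten of the card's reactions have 2.58 Å to 2.69 Å, the card estimates 2.60 Å, and the calculation gives 2.65 Å; for O9-C2 eight of ten of the card's reactions have 1.90 Å to 1.93 Å, the card estimates 1.91 Å, and the calculation gives 1.90 Å.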